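The bonds that have to be made and broken in `C[C-:6]([N+:5](c1ccoc1)=[CH2:10])[CH:4]=[C:2](C)[CH3:1]>>C/[C:6]([N:5](c1ccoc1)[CH3:10])=[CH:4]/[C:2](C)=[CH2:1]` are H1-C10, which forms, and H1-C1, which breaks. The step drawn here, read from left to right, is a [1,6] shift of hydrogen from a methyl group, cis to the dipole on the far carbon of the vinyl group, to the methylene end of a vinyl azomethine ylide, giving an N-methyl-1-aminodiene. The reactant `[CH2:10]=[N+:5](c1ccoc1)[C-:6](C)[CH:4]=[C:2](C)[CH3:1]` carries a formal positive charge on N5 and a formal negative charge on C6. N5 bears a furan ring, joined through a ring carbon not adjacent to the ring oxygen, and has a double bond to C10, a carbon with two hydrogens. C6 bears a methyl group and has single bonds to N5 and C4. C4 carries one hydrogen and has a double bond to C2, and C2 bears two methyl groups, one of which is C1, the carbon that carries H1. N5-C10 drops to a single bond, C2-C4 drops to a single bond, C1-C2 rises to a double bond, and C4-C6 rises to a double bond. The product `[CH2:1]=[C:2](C)/[CH:4]=[C:6](/C)[N:5]([CH3:10])c1ccoc1` bears no formal charges: C10 is now a methyl carbon on N5, and C1 is the methylene end of a diene. Geometries from B3LYP-D3(BJ)/def2-SVP; on them electronic energies in the gas phase, barriers from the reactant at its lowest located minimum. At B3LYP-D3(BJ)/def2-SVP this step's barrier is 5.2 kcal/mol, at B3LYP-D3(BJ)/def2-TZVP 6.9 kcal/mol: a move by +1.7 kcal/mol. In its class 127 steps are computed alike, median move +2.2 kcal/mol; eight of ten of those steps lie between +1.8 kcal/mol and +2.5 kcal/mol: this step lies under the lower end of that span. The class's median added to the barrier at B3LYP-D3(BJ)/def2-SVP estimates the barrier at B3LYP-D3(BJ)/def2-TZVP for a next step computed alike, 0.4 kcal/mol being the allowance: eight of ten or more of the counted steps lay inside. With nothing added this step's barriers at B3LYP-D3(BJ)/def2-SVP and at B3LYP-D3(BJ)/def2-TZVP lie 1.7 kcal/mol apart; counting the median in, the sum is 7.4 kcal/mol, the distance 0.5 kcal/mol: outside the allowance. The 127 steps counted include this step.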